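On seeing `C[C@@:6](c1cccnc1)([C:8](=[O:7])[O-:2])[N+:9](=O)[O-]>>C[C:6](c1cccnc1)=[N+:9]([O-])[O-].[C:8](=[O:7])=[O:2]`, the first thought is a question: where does the electron pair of the breaking bond go? As drawn, from left to right, this step is a loss of carbon dioxide from a nitroacetate anion. C6 carries four groups as drawn: a methyl group, a pyridine ring, the carboxylate carbon C8 and the nitro nitrogen N9. On the right of the arrow, C8 has left as carbon dioxide with double bonds to both O2 and O7, C6 has a double bond to N9, and the double bond from N9 to oxygen has dropped to a single bond. Of the bonds around C6, C8-C6 is the one that breaks.

The forecaster reasoned that the pair would stay on C6 and pass straight on to the nitro group. The forecaster judged the nitro group to be about as good an acceptor as any group could be. To the forecaster, the anion left behind would owe its comfort mainly to that group. The forecaster thought the pyridine ring would take up some of the negative charge too, and it expected this to trim a little off the barrier. The forecaster assumed that the surrounding medium would favour the localized carboxylate over the spread-out anion, and it expected this to raise the barrier somewhat. The forecaster inferred a firm figure for the barrier from these points.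

The forecaster pictured a bond that would have to stretch considerably while the charge moved onto the nitro group. The forecaster reasoned that the carboxyl group would need to straighten out as well. The forecaster argued that bond stretching would make up the bulk of the reorganization, and it derived a firm figure for the length of the breaking bond from that picture. The forecaster argued that the products would lie much lower than the transition state once carbon dioxide had gone free. The forecaster concluded that the transition state would be central.

Now the calculation. The path has a single stage, and the top of that path has a single imaginary frequency of 362i cm-1.

The breaking bond comes next. The optimised structures have C8-C6 at 1.59 Å at the reactant end of the path and C8-C6 at 2.18 Å at the transition state. The forecast of 2.25 Å for C8-C6 turned out 0.07 Å too long, which counts as a hit.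

Bond orders and charges are the next thing to read. Bond orders are Wiberg bond orders in the IAO basis and charges are IAO charges, at B3LYP-D3(BJ)/ma-def2-SVP (with p functions on hydrogen). C8-C6 stands at 66% of its change in bond order at the transition state, with a C8-C6 bond order of 0.29. The two carbon-oxygen bonds of the leaving group show an O2-C8 bond order of 1.75 and a C8-O7 bond order of 1.76. On the nitro side the calculation has a C6-N9 bond order of 1.15. The ring-bearing carbon shows a charge of 0.02 e on C6 at the reactant end of the path and a charge of -0.06 e on C6 at the transition state. The carboxyl carbon shows a charge of 0.52 e on C8 at the reactant end of the path and a charge of 0.60 e on C8 at the transition state. The blind forecast that the transition state would be central does not hold: the saddle point is late.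

That leaves the energy of the step. Energies are given in electronic energy with zero-point energy at ωB97M-V/def2-TZVP//B3LYP-D3(BJ)/ma-def2-SVP (with p functions on hydrogen) in a conductor-like polarizable continuum model of water and a barrier is counted from the minimum at the reactant end of the path, unless something else is named; the geometries were optimised in that medium too. The step as a whole comes with a 5.1 kcal/mol reaction energy between the minima at the two ends of the path, in electronic energy with zero-point energy at ωB97M-V/def2-TZVP//B3LYP-D3(BJ)/ma-def2-SVP (with p functions on hydrogen) in a conductor-like polarizable continuum model of water. The climb itself is a barrier that comes to 14.8 kcal/mol above the minimum at the reactant end of the path, in electronic energy with zero-point energy at ωB97M-V/def2-TZVP//B3LYP-D3(BJ)/ma-def2-SVP (with p functions on hydrogen) in a conductor-like polarizable continuum model of water. The blind forecast of 21.0 kcal/mol for the barrier in electronic energy with zero-point energy above the minimum at the reactant end of the path at ωB97M-V/def2-TZVP//B3LYP-D3(BJ)/ma-def2-SVP (with p functions on hydrogen) in a conductor-like polarizable continuum model of water turned out 6.2 kcal/mol too high.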